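`CO/[CH:1]=[CH:6]/[CH2:9][SiH:5](C)C>>CO[C@@H:1]([CH:6]=[CH2:9])[SiH:5](C)C`

`C[SiH:5](C)[CH2:9]/[CH:6]=[CH:1]/c1cccc([N+](=O)[O-])c1>>C[SiH:5](C)[C@H:1](c1cccc([N+](=O)[O-])c1)[CH:6]=[CH2:9]`

The two reactions shown share their class: either one, taken from left to right as drawn, is a 1,3-silyl shift of an allylsilane.

Same in both: a silicon, Si5, carrying two methyl groups and one hydrogen, and a chain of three carbons, C9, C6 and C1. Left-hand side of each: Si5 is bonded to C9, a methylene carbon, and C6-C1 is the double bond. Right-hand side of each: Si5 is bonded to C1, and C9 is now the terminal methylene carbon of a vinyl group on C1. New on the right, for both reactions: the Si5-C1 bond. Gone from the left: the Si5-C9 bond. C9-C6 rises to a double bond, and C6-C1 drops to a single bond. C1 ends up as a stereocentre, holding Si5, C6, one hydrogen and the varied group.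

That varied group is the one change between the two reactions. In the methoxy member it is a methoxy group, its oxygen bonded directly to C1. In the 3-nitrophenyl member it is a benzene ring bonded to C1 through one ring carbon, and the nitro group is further off, on the ring, meta to that carbon. Worth noting for both: on each side the group stands on C1 itself, an atom whose bonds change.

At neither level is a structure relaxed again: reactants and products stand as optimised at B3LYP-D3(BJ)/def2-SVP; lower means more negative or less positive, and a lower member is named only where the two differ by more than 1.0 kcal/mol; one definition serves both members: right-hand side less left-hand side, taken between the reactant and the product, each at its lowest located minimum; what is compared throughout is the electronic reaction energy in the gas phase.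

At B3LYP-D3(BJ)/def2-SVP the methoxy member shows a reaction energy of 8.2 kcal/mol, the 3-nitrophenyl member one of 5.5 kcal/mol: the 3-nitrophenyl member is lower in reaction energy by 2.7 kcal/mol.

The reaction energies at B3LYP-D3(BJ)/def2-TZVP are 7.8 kcal/mol (the methoxy member) and 5.1 kcal/mol (the 3-nitrophenyl member); the two differ by 2.7 kcal/mol, with the 3-nitrophenyl member the lower.

Subtracting the methoxy member's reaction energy from the 3-nitrophenyl member's gives the energy of a formal exchange: the 3-nitrophenyl member's reaction forwards, the methoxy member's backwards.

As the level changes, the methoxy member's reaction energy shifts by -0.4 kcal/mol, the 3-nitrophenyl member's by -0.4 kcal/mol; the difference is -2.7 kcal/mol both times: unchanged to the tenth.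

The count for this class covers 245 pairs built from 186 reactions: this change of level shifts a reaction energy by 0.5 kcal/mol and the difference within a pair by 0.4 kcal/mol, median sizes; in eight pairs out of ten the difference changes by at most 0.8 kcal/mol; for the 137 pairs that can be ranked at B3LYP-D3(BJ)/def2-SVP, the ranking at B3LYP-D3(BJ)/def2-TZVP is the same in 110, reversed in none and too close to call in 27; this pair is part of that count.

In the case of one more pair from this class, take the difference at B3LYP-D3(BJ)/def2-TZVP to be its value at B3LYP-D3(BJ)/def2-SVP: within 0.8 kcal/mol of that value eight times out of ten; the ranking is kept in 110 of 137 ranked pairs; the 0.4 kcal/mol of a difference compares with 0.5 kcal/mol for a reaction energy on its own: larger, though not double; the accuracy of either level is not what these counts test.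

The rule holds exactly here: the difference is the same to the tenth at both settings; the 3-nitrophenyl member stays the lower member, at B3LYP-D3(BJ)/def2-SVP and at B3LYP-D3(BJ)/def2-TZVP.

How often such an estimate holds was counted on some computed cases of the class; for further cases it may hold less often.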